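At the reactant end of the path, before any bond has started to change, there is one neutral molecule, built on a six-membered ring that holds a single oxygen atom and carries a phenyl substituent. The whole change is `COc1cccc([C:5]2=[C:4](C)[CH2:1][O:2][C:6](=O)[CH2:9]2)c1>>COc1cccc([C:5]([C:4](C)=[CH2:1])=[CH2:9])c1.O=[C:6]=[O:2]`. As drawn, from left to right, this step is a retro-hetero-Diels-Alder loss of carbon dioxide from a 3,6-dihydro-2-pyranone to a diene.

Read round the ring of the reactant, the atoms run C1, O2, C6, C9, C5, C4 and back to C1. C1 and C9 are methylene carbons. O2 is the ring oxygen, and C6 is the carbonyl carbon of the ester group, bonded to O2 and carrying an exocyclic oxygen atom that has no label. C5 and C4 share the one carbon-carbon double bond of the ring. C5 bears the phenyl ring, and that phenyl ring has a methoxy group meta to C5. C4 bears a methyl group. So the two substituents sit on neighbouring alkene carbons, and each of these carbons has a methylene neighbour in the ring: C9 beside C5, C1 beside C4.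

The products can be read from the same atoms. O2, C6 and the exocyclic oxygen make up carbon dioxide. The four carbons C1, C4, C5 and C9 stay in one chain, the diene, with the phenyl ring still on C5, the methyl group still on C4, and a methylene group at each end of the chain.

Two bonds have to break for that. C9-C6 breaks, which cuts the ester group from the chain on its carbon side. C1-O2 breaks, which cuts it on its oxygen side. These two bonds lie on either side of O2-C6. No bond forms between atoms that were apart in the reactant. The other four bonds that change do so in order only, each between atoms already joined. O2-C6 rises to a double bond, and the exocyclic oxygen keeps its double bond to C6, which makes C6 the centre of carbon dioxide. C9-C5 rises to a double bond and C4-C1 rises to a double bond, and C5-C4 drops to a single bond. Every bond of the ring takes part: two break and four change order.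

At B3LYP-D3(BJ)/def2-SVP in the gas phase: electronic energies, counted from the minimum at the reactant end of the path; a bond's progress is the share made of its change in Wiberg bond order between the path's two ends. This step's barrier is 36.2 kcal/mol and its reaction energy -0.6 kcal/mol. The saddle point has C9-C6 at 1.70 Å (bond order 0.69) and C1-O2 at 2.27 Å (bond order 0.25). At the saddle point the two breaking bonds have come 51% of their way on the mean; its class, 409 steps computed alike, has a median of 53%, with eight of ten from 50% to 56%: this step lies at the lower edge of that span, within a point of its end. Cut in two at their median reaction energy, -0.4 kcal/mol, these steps stand so: the half with the lower reaction energies has its saddle points at a median of 53%, the other half at 54%: within a point of each other: in this class the two halves do not part; this step is of the half with the lower reaction energies. The 87 classes computed alike, cut in three by their median reaction energies: in the most downhill third (-107.9 kcal/mol to -31.5 kcal/mol) the classes' saddle points lie at a median of 27%, in the middle third at 39%, in the third at the uphill end (-9.5 kcal/mol to +39.7 kcal/mol) at 51%; this step's class, at -0.4 kcal/mol, is of the last third; for related steps textbooks know this direction, the more downhill the earlier the saddle point, as the Hammond postulate. In 0 of every 100 steps of this step's class the bond that stands in C9-C6's place is further along at the saddle point than the one in C1-O2's, in 100 the other way round; in 0 the two are level or no call can be made; in this step C1-O2 is the further along. On a next step of this step's class allow for 3 points to either side of the class's median: eight of ten or more of its steps lie within that.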